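`C[N+:4](C)([O-:6])[CH2:9]/[CH:8]=[CH:3]/C1CC1>>C[N:4](C)[O:6][C@@H:3](C1CC1)[CH:8]=[CH2:9]`

`CCOC(=O)/[CH:3]=[CH:8]/[CH2:9][N+:4](C)(C)[O-:6]>>CCOC(=O)[C@H:3]([CH:8]=[CH2:9])[O:6][N:4](C)C`

Taken from left to right as drawn, each of the two reactions is a [2,3]-Meisenheimer rearrangement of an allylic amine oxide.

Same in both: the five reacting atoms and how they are wired. On the left-hand side of the cyclopropyl member and of the ethoxycarbonyl member stands an allylic amine oxide: N4 carries a formal plus charge and is bound to O6, which carries a formal minus charge, and to the methylene carbon C9; C9 is bound to C8, and C8 is double-bonded to C3. On the right-hand side stands a neutral molecule, with O6 bound to C3 and C8 double-bonded to the terminal carbon C9. The new bond on the right-hand side is C3-O6; the bond that is gone is C9-N4. C8-C9 rises to a double bond and C3-C8 drops to a single bond. C3, an alkene carbon on the left-hand side, is a stereocentre on the right-hand side. The one group that differs: the cyclopropyl member has a three-membered carbon ring on C3, attached through one ring carbon, and the ethoxycarbonyl member has an ester group on C3, attached through its carbonyl carbon. On both sides the group sits directly on C3, an atom whose bonds change.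

Reaction energies are ranked with their signs, the more negative being the lower, and not ranked at 1.0 kcal/mol or less apart; both reaction energies are defined alike: the difference between the reactant and the product, each at its lowest located minimum, with the left-hand side subtracted; the four numbers rest on the structures optimised in the gas phase; neither the kind of energy nor the level changes: each number is an electronic reaction energy at B3LYP-D3(BJ)/def2-SVP.

In the gas phase, -14.2 kcal/mol is computed as the reaction energy of the cyclopropyl member, -13.9 kcal/mol as that of the ethoxycarbonyl member; with a difference of 0.3 kcal/mol no lower member is named.

The cyclopropyl member's reaction energy in a conductor-like polarizable continuum model of acetonitrile amounts to -7.6 kcal/mol, the ethoxycarbonyl member's to -6.1 kcal/mol: a difference of 1.5 kcal/mol, and the cyclopropyl member lies lower.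

The difference, the ethoxycarbonyl member's reaction energy less the cyclopropyl member's, is itself a reaction energy: that of a formal exchange, the ethoxycarbonyl member's reaction run forwards and the cyclopropyl member's run backwards.

From the gas phase to the conductor-like model of acetonitrile, +6.6 kcal/mol is the shift of the cyclopropyl member's reaction energy and +7.8 kcal/mol that of the ethoxycarbonyl member's; that takes the difference from +0.3 kcal/mol to +1.5 kcal/mol: a change of 1.2 kcal/mol.

For this class the count runs over 128 pairs, which draw on 81 reactions: this change of medium shifts a reaction energy by 6.6 kcal/mol and the difference within a pair by 0.8 kcal/mol, median sizes; in eight pairs out of ten the difference changes by at most 1.3 kcal/mol; a lower member can be named in the gas phase in 81 pairs: in the conductor-like model of acetonitrile the same member is lower in 72, the other in none, and the call is too close in 9; this pair was itself counted for the class.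

In the case of one more pair from this class, carry the difference in the gas phase over unchanged; eight times out of ten the difference in the conductor-like model of acetonitrile lies within 1.3 kcal/mol of that; the ranking is kept in 72 of 81 ranked pairs; one reaction energy alone shifts by 6.6 kcal/mol in the median, at least double the 0.8 kcal/mol of a difference; the 1.3 kcal/mol reflects how the differences scatter, not how accurate the continuum model is.

The rule, applied to this pair, misses by 1.2 kcal/mol, within the 1.3 kcal/mol allowed; and a ranking is possible in the conductor-like model of acetonitrile (the cyclopropyl member lower) but not in the gas phase.

How often such an estimate holds was counted on some computed cases of the class; for further cases it may hold less often.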